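Here is the step as drawn, and you can read it straight from the structures: `CO[C:3]1=[CH:4][C@H:9](OC(F)(F)F)[C:8]1=O>>CO[C:3](/[CH:4]=[CH:9]/OC(F)(F)F)=[C:8]=O`. The step drawn here, read from left to right, is an electrocyclic ring opening of a cyclobutenone to a vinylketene. What sits on the reacting atoms of `CO[C:3]1=[CH:4][C@H:9](OC(F)(F)F)[C:8]1=O`? C3 carries a methoxy group, and C9, a stereocentre, carries a trifluoromethoxy group and one hydrogen. C4 bears one hydrogen and is joined to C3 by the double bond of the four-membered ring. And C8? It is the carbonyl carbon, bonded to both C3 and C9. Now, which bond is cut? C8-C9 breaks, and that opens the ring. What becomes of the bonds next to it? C3-C4 drops to a single bond. C4-C9 rises to a double bond, drawn with C3 and the oxygen on C9 trans across it. C8-C3 rises to a double bond. Look at C8 in `CO[C:3](=[C:8]=O)/[CH:4]=[CH:9]/OC(F)(F)F`: you now find two double bonds on it, one to C3 and one to its oxygen, and this is the ketene unit. The structures are the gas-phase ones throughout, and a solvent model is laid on them in single-point calculations; the barriers told here are electronic energies, all at B3LYP-D3(BJ)/def2-SVP; the zero of every barrier is the reactant at its lowest located minimum. In the gas phase this step's barrier is 27.1 kcal/mol; in a conductor-like polarizable continuum model of acetonitrile it is 28.3 kcal/mol, and the shift is +1.2 kcal/mol. Across the 919 steps counted in this class, the median shift of the barrier is +1.4 kcal/mol; eight of ten lie between +0.4 kcal/mol and +2.1 kcal/mol; this step, itself counted, lies within that span. Turning to a further step of this class, the barrier in the gas phase plus 1.4 kcal/mol serves as the estimate of the one in the conductor-like model of acetonitrile, plus or minus 1.0 kcal/mol, the farthest that the span runs from its median; the margin takes up the spread of the shift: how near a continuum model comes to a real solvent is another matter; the margin of this class is larger than half of its median shift (1.0 kcal/mol against 1.4 kcal/mol): in eight of ten counted steps the barrier shifts the same way, by +0.4 kcal/mol at one end and +2.1 kcal/mol at the other. Taking this step as the case, 27.1 kcal/mol plus 1.4 kcal/mol is 28.5 kcal/mol; in the conductor-like model of acetonitrile the calculation finds 28.3 kcal/mol; the gap, 0.2 kcal/mol, lies inside the margin; the barrier in the gas phase, left as it is, lies 1.2 kcal/mol from the value computed in the conductor-like model of acetonitrile.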